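Let us put both reactions on the board. The diene `[CH2:3]=[C:9](C)/[CH:6]=[CH:7]/C` is common to them: C9 and C7 each carry a methyl group, and C3 is a bare methylene end. Its partner is `[CH2:8]=[CH:4][N+](=O)[O-]` in the nitro member and `[CH2:8]=[CH:4]C=O` in the formyl member. That is the one change, and it sits on C4, an atom that gains a bond; the neighbouring C8 is a bare methylene end. Reading across to the product, C3-C4 and C7-C8 form, C9-C6 rises to a double bond, and C3-C9, C6-C7 and C4-C8 each drop to a single bond.

The forecaster reasoned that everything would come down to how strongly each group pulls electron density out of the double bond between C4 and C8. The nitro group should lower the empty orbital of its partner further than a formyl group would. That should improve the interaction with the filled orbital of the diene. The forecaster expected the nitro member to have the lower barrier, and it guessed a size for the gap.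

The level is ωB97M-V/def2-TZVP//B3LYP-D3(BJ)/def2-SVP in the gas phase and the energies are given in electronic energy, unless something else is named; a barrier is counted from the separated molecules. The members are compared by their exo transition states, and the endo ones are left out. On the direction of the effect, the blind forecast that the nitro member would have the lower barrier holds: the barrier in electronic energy above the separated molecules at ωB97M-V/def2-TZVP//B3LYP-D3(BJ)/def2-SVP in the gas phase for the nitro member, 16.4 kcal/mol, is lower than that for the formyl member, 18.7 kcal/mol. The blind forecast of 3.0 kcal/mol for the gap by which the nitro member would lie below the other, both barriers taken in electronic energy above the separated molecules at ωB97M-V/def2-TZVP//B3LYP-D3(BJ)/def2-SVP in the gas phase, came out 0.7 kcal/mol too large, which counts as a hit. Going from one member to the other, the barrier in electronic energy above the separated molecules at ωB97M-V/def2-TZVP//B3LYP-D3(BJ)/def2-SVP in the gas phase of the nitro member lies 2.3 kcal/mol below that of the formyl member.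

Now we look at each transition state. Charges are IAO charges and bond orders are Wiberg bond orders in the IAO basis, at B3LYP-D3(BJ)/def2-SVP. We begin on the carbon that carries the group: the charge on C4 at the transition state of the nitro member, -0.12 e, is more positive than that at the transition state of the formyl member, -0.20 e. Now the new bonds: C3-C4 ends on C4, and C7-C8 ends on C8. Along those two bonds, C7-C8 is further along than C3-C4 at the transition state of the formyl member. We ask how evenly the two bonds change, and the synchronicity at the transition state of the formyl member, 0.75, is smaller than that at the transition state of the nitro member, 0.82. What about the other reacting atoms and the mean progress of the bonds? The two members are about the same in the mean share of their change in bond order that the two forming bonds have made, the charge on C3, the charge on C7 and the charge on C8, all at the transition state. As for the position on the path, the transition state is early in both members.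

Where does each step end? At the close of the step, the reaction energy in electronic energy between the separate, relaxed molecules of the two sides at ωB97M-V/def2-TZVP//B3LYP-D3(BJ)/def2-SVP in the gas phase for the nitro member, -50.2 kcal/mol, is lower than that for the formyl member, -44.5 kcal/mol. Last on the board, the barrier in electronic energy above the separated molecules at B3LYP-D3(BJ)/def2-SVP in the gas phase for the formyl member, 11.7 kcal/mol, is higher than that for the nitro member, 9.2 kcal/mol.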